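Drawn with labels on the reacting atoms, `[CH2:3]=[CH2:1].[H]/N=[C:8](/N(C)N)[NH2:2]>>[H]/N=[C:8](/N(C)N)[CH2:1][CH2:3][NH2:2]` is the first reaction of this discussion and `NC(N)[N:4]=[C:9]=O.C[CH3:6]>>C[CH2:6][C:9](=O)[NH:4]C(N)N` is the second reaction. Each drawing is best read atom by atom, and the calculation can wait until the bonds that change are in view.

Ethene enters the first reaction beside a molecule with three nitrogens on one carbon. That carbon is C8. It is double-bonded to a nitrogen bearing one hydrogen, and it holds the amino nitrogen N2 and a third nitrogen that carries a methyl group and an amino group of its own. The ethene carbons are C1 and C3, joined by a double bond. C1-C8 forms, and C3-N2 forms. C8-N2 breaks. C1-C3 drops to a single bond. Read along the product, N2 has moved from C8 to C3, and the ethene unit stands inserted between C8 and N2. What was absent at the start is a two-carbon chain on C8 that ends in an amino group. The carbon C8 keeps its double bond to the nitrogen with one hydrogen, and it keeps its bond to the nitrogen with the methyl group. The hydrogens of this reaction sit on the ethene carbons, on the methyl group and on the nitrogens, and in the drawing each stays on its atom. In the calculation, C1, C3, N2 and C8 make up a ring of four atoms at the saddle point.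

All barriers here stand at ωB97M-V/def2-TZVP on geometries from B3LYP-D3(BJ)/def2-SVP in the gas phase; each barrier is counted from the separated molecules. Zero-point and thermal terms come from a frequency calculation at B3LYP-D3(BJ)/def2-SVP, at 298.15 K. The first reaction's barrier in kcal/mol: electronic energy 69.6; with zero-point energy 70.8; enthalpy 69.5; free energy (harmonic, 1 atm) 82.5; free energy (low modes after Grimme, 1 M) 80.6.

The second reaction takes in ethane and a molecule that bears an isocyanate group. The nitrogen of that group is N4 and its central carbon is C9, which also holds the oxygen. N4 is double-bonded to C9, and it stands on a carbon with two amino groups. In ethane, C6 is one of the two carbons, and H6 is one of its hydrogens. C6-C9 forms, and N4-H6 forms. C6-H6 breaks. N4-C9 drops to a single bond. An amide stands at the end where the isocyanate group stood: C9 keeps its oxygen and holds an ethyl group through C6, and N4 carries the former H6 beside the carbon with the two amino groups. Those amino groups and the methyl end of ethane take no part in the bonds that change. The atoms C6, C9, N4 and H6 make up the ring of four atoms at the saddle point.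

The second reaction's barrier in kcal/mol: electronic energy 68.7; with zero-point energy 66.2; enthalpy 65.7; free energy (harmonic, 1 atm) 76.8; free energy (low modes after Grimme, 1 M) 75.1. From 1 atm to 1 M both free-energy barriers fall by 1.9 kcal/mol at 298.15 K (RT ln 24.46): in each reaction two molecules become one saddle point. The low modes' treatment after Grimme moves the first reaction's barrier by about 0.0 and the second's by about +0.3 kcal/mol in the last step, apart from the standard state.

Back at the drawings, the two reactions share a plan. In each, two new bonds appear, one bond is lost, and one double bond becomes a single bond, with four reacting atoms in a ring at the saddle point. Neither starting material holds a ring, and both products are open chains. The materials part ways elsewhere. One reaction takes in a carbon-carbon double bond, and the other takes in a hydrocarbon with single bonds alone. One loses a bond between carbon and nitrogen, the other a bond between carbon and hydrogen. The atom that moves is a nitrogen with its hydrogens in one drawing and a lone hydrogen in the other. Oxygen appears in the second reaction alone, and its product is an amide, while the product of the other drawing keeps a carbon with two nitrogens and gains a carbon chain. Across the two drawings, one or more of the bonds that form or break in the second reaction end at a hydrogen atom, in the first reaction none does; both start from two molecules and end as one; the two are paired because their electronic barriers lie within 5.0 kcal/mol, their heavy atoms within three, they share no molecule and are not of one class. The two barriers, within 1.0 kcal/mol of each other in electronic energy, lie 5.5 kcal/mol apart in free energy (low modes after Grimme, 1 M), the first reaction's the higher. Zero-point energy gives +3.7, the step to enthalpy -0.8, the step to free energy +1.9 and the last step -0.2 kcal/mol to the first reaction's barrier less the second's: in sum +4.6 kcal/mol, from +0.9 kcal/mol in electronic energy to +5.5 kcal/mol in free energy (low modes after Grimme, 1 M); a plus raises the first reaction's barrier against the second's. The largest of the four parts is that of zero-point energy; among pairs of this kind (a hydrogen at the changing bonds in one reaction alone; both from two molecules to one) chosen as this one is, computed alike, in which one step leads at all, it is that step in 57 of every 100; what zero-point energy gives, the step to enthalpy takes back in part. With zero-point energy the second reaction's barrier changes by -2.5 and the first reaction's by +1.2 kcal/mol: the lower step is the second reaction's.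

C6-H6 is the bond that breaks in the second reaction, and it sits on the ethane side of the drawing, between the carbon C6 and the hydrogen H6 that ends on N4. Counted off the drawings, the first reaction has twelve bonds to hydrogen at its start and the second eleven. Above 2,500 cm-1 the first reaction has twelve modes in the two separate molecules and twelve at the saddle point, the second eleven and ten; in both the first count equals the number of bonds to hydrogen atoms; the second reaction has one such mode fewer at its saddle point and one bond to hydrogen that breaks, C6-H6; the first reaction has none fewer and none that breaks. The first reaction's zero-point step has -0.5 from the modes above 2,500 cm-1 and +1.7 kcal/mol from all other modes together, the second's -4.7 and +2.2 kcal/mol: the part of the modes above 2,500 cm-1 is the lower in the second reaction. The zero-point step is the lower where a hydrogen is among the atoms whose bonds form or break, as in 67 of 100 pairs of this kind; here every pair of the kind is counted, whichever step leads, and only the two zero-point steps are compared. The modes above 2,500 cm-1 are the stretches of the bonds to hydrogen; in the second reaction the hydrogen whose bond breaks has no such stretch at the saddle point, and that stretch's zero-point energy comes off the barrier; all other modes together close again 0.5 kcal/mol of the gap of 4.2 kcal/mol that the modes above 2,500 cm-1 put between the two zero-point steps.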